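The question is which bonds the step `Fc1c(F)c(F)c([N:1]=[N+:8]=[N-:7])c(F)c1F.CS(=O)(=O)[C:5]#[N:6]>>CS(=O)(=O)[c:5]1[n:1](-c2c(F)c(F)c(F)c(F)c2F)[n:8][n:7][n:6]1` makes and how high its barrier is. Two bonds have to be made, N1-C5 and N7-N6, and no bond has to be broken outright: N8-N7 and C5-N6 are drawn as multiple bonds in the reactants and stand as ring bonds in the product. As drawn, from left to right, this step is a 1,3-dipolar cycloaddition of an organic azide to a cyano group.

The azide is a chain of three nitrogen atoms, N1, N8 and N7. N1 bears a benzene ring whose other five ring carbons each carry a fluorine atom. N8, in the middle of the chain, has a formal positive charge, and N7, at its end, has a formal negative charge. The second molecule is methanesulfonyl cyanide. Its cyano group consists of C5 triple-bonded to N6, and C5 bears a sulfur atom that carries two oxygen atoms and a methyl group. N6 is the terminal atom of that group and bears nothing beyond C5. Each new bond joins one end of the azide chain to one atom of the cyano group.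

The product is a tetrazole: a new five-membered ring of C5, N1, N8, N7 and N6, with four nitrogens and one carbon and no formal charge on any ring atom. In it, N1 bears the fluorinated benzene ring, and the neighbouring C5 bears the sulfonyl group.

On geometries from B3LYP-D3(BJ)/def2-SVP throughout: electronic energies in the gas phase, with barriers from the separated molecules. +7.2 kcal/mol: by so much this step's barrier moves from B3LYP-D3(BJ)/def2-SVP, 8.6 kcal/mol, to ωB97M-V/def2-TZVP, 15.8 kcal/mol. The median move among 31 steps of its class computed alike is +5.5 kcal/mol; between +4.8 kcal/mol and +8.6 kcal/mol fall eight of ten moves: this step lies inside that span. The ωB97M-V/def2-TZVP barrier of a next step computed alike is estimated from its B3LYP-D3(BJ)/def2-SVP barrier by adding the class's median, and 3.1 kcal/mol is the allowance: it held in eight of ten or more of these steps. With no median added, this step's two barriers, 8.6 kcal/mol and 15.8 kcal/mol, are 7.2 kcal/mol apart; with the median added the sum reads 14.1 kcal/mol and misses by 1.7 kcal/mol: within the allowance. This step is not among the 31 steps counted.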